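`C=C[C:7]#[N+:9][O-:4].C/[N:2]=[CH:8]/CC(F)F>>C=C[C:7]1=[N:9][O:4][C@H:8](CC(F)F)[N:2]1C`

`FC(F)(F)[C:7]#[N+:9][O-:4].C/[N:2]=[CH:8]/CC(F)F>>C[N:2]1[C:7](C(F)(F)F)=[N:9][O:4][C@@H:8]1CC(F)F`

One class holds both reactions shown: taken from left to right as drawn, either one is a 1,3-dipolar cycloaddition of a nitrile oxide to an imine.

The left-hand side of each reaction holds the same imine, in which a double bond joins N2, bearing a methyl group, to C8, bearing one hydrogen and a difluoroethyl chain. Its partner in each case is a nitrile oxide built on the chain C7, N9, O4: C7 is triply bonded to N9, N9 carries a formal positive charge and O4 a formal negative one. The right-hand side of each reaction is one neutral molecule with a five-membered ring, running C7, N9, O4, C8, N2 and back to C7. Two bonds stand there that the left-hand side lacks: C7-N2 and O4-C8 form. C7-N9 is a double bond on the right-hand side, and N2-C8 drops to a single bond; the formal charges are gone. The one group that is changed is the group on C7, a vinyl group in the vinyl member and a trifluoromethyl group in the trifluoromethyl member. It stands directly on an atom whose bonds change, on both sides of each reaction, and in the ring it is attached at the carbon that links N9 and N2.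

Lower means more negative or less positive, and a lower member is named only where the two differ by more than 1.0 kcal/mol; both reaction energies are defined alike: the difference between the separate, relaxed molecules of the two sides, with the left-hand side subtracted; reactants and products keep the structures optimised at B3LYP-D3(BJ)/def2-SVP, at whichever level their energy is computed; the reaction energies compared are electronic ones, for the gas phase.

For the reaction energy at B3LYP/def2-SVP the calculation returns -31.8 kcal/mol for the vinyl member and -39.2 kcal/mol for the trifluoromethyl member; the difference comes to 7.4 kcal/mol, and the lower value belongs to the trifluoromethyl member.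

At B3LYP-D3(BJ)/def2-SVP the vinyl member shows a reaction energy of -40.1 kcal/mol, the trifluoromethyl member one of -45.8 kcal/mol; the two differ by 5.7 kcal/mol, with the trifluoromethyl member the lower.

Subtracting the vinyl member's reaction energy from the trifluoromethyl member's gives the energy of a formal exchange: the trifluoromethyl member's reaction forwards, the vinyl member's backwards.

From B3LYP/def2-SVP to B3LYP-D3(BJ)/def2-SVP, -8.3 kcal/mol is the shift of the vinyl member's reaction energy and -6.6 kcal/mol that of the trifluoromethyl member's; the difference between the two changes by 1.7 kcal/mol, from -7.4 kcal/mol to -5.7 kcal/mol.

The count for this class covers 81 pairs built from 67 reactions: one reaction energy shifts by 7.3 kcal/mol and a pair's difference by 1.4 kcal/mol (median sizes); in eight pairs out of ten the difference changes by 2.0 kcal/mol at most; for the 59 pairs that can be ranked at B3LYP/def2-SVP, the ranking at B3LYP-D3(BJ)/def2-SVP is the same in 54, reversed in none and too close to call in 5; this pair is one of the pairs counted for the class.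

If a further pair from the class is to be judged, the difference at B3LYP/def2-SVP is kept as the estimate at B3LYP-D3(BJ)/def2-SVP, with 2.0 kcal/mol either way covering eight cases out of ten; of the 59 ranked pairs the ranking survives in 54; a difference changes by 1.4 kcal/mol in the median, a reaction energy on its own shifts by 7.3 kcal/mol: at least twice as much; whether either level is right in itself, these counts do not say.

Held against that rule, this pair's difference changes by 1.7 kcal/mol, within the rule's 2.0 kcal/mol; the trifluoromethyl member stays the lower member, at B3LYP/def2-SVP and at B3LYP-D3(BJ)/def2-SVP.

How often such an estimate holds was counted on some computed cases of the class; for further cases it may hold less often.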